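The reaction as drawn is `CC(=O)N(C)c1ccc[c:2]([O:6][C:4](C)=[S:3])c1>>CC(=O)N(C)c1ccc[c:2]([S:3][C:4](C)=[O:6])c1`. An aromatic ring carries O6 on C2, and O6 is joined to C4, which also bears a methyl group and a double bond to sulfur, S3. In the product, S3 sits on C2 and O6 is a carbonyl oxygen on C4. So C2-S3 forms and C2-O6 breaks, while C4-S3 drops to a single bond and O6-C4 rises to a double bond. C4 stays bound to both O6 and S3 from one end to the other.

What has been changed? The ring above carries an acetyl(methyl)amino group, joined through a nitrogen that also holds a methyl group and an acetyl group. The partner `CC(=S)Oc1cccc(C(C)(C)C)c1` carries a tert-butyl group in the same ring position, joined through a carbon that holds three methyl groups. The thiocarbonyl end is identical in both.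

Where does this group stand relative to the reacting atoms? Its ring carbon lies two ring bonds away from C2, with one ring carbon between them. It sits on no atom that gains or loses a bond and on no neighbour of such an atom.

What, then, happens to the barrier when one group replaces the other? The setting, unless another is named: electronic energy, ωB97M-V/def2-TZVP//B3LYP-D3(BJ)/def2-SVP, the gas phase, with a barrier measured from the reactant at its lowest located minimum. In the calculation, from the tert-butyl member to the acetyl(methyl)amino member the barrier in electronic energy above the reactant at its lowest located minimum at ωB97M-V/def2-TZVP//B3LYP-D3(BJ)/def2-SVP in the gas phase goes down by 1.1 kcal/mol, from 44.2 kcal/mol to 43.1 kcal/mol.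

Next come the transition states, each taken on its own terms. The bond orders are of Wiberg's kind, in the IAO basis and the charges are IAO charges, at B3LYP-D3(BJ)/def2-SVP. The group stands on the ring, and C2 is the ring atom at which both drawn bond changes take place. How does the breaking C2-O6 stand against the forming C2-S3 in each member? At the transition state of the acetyl(methyl)amino member, C2-O6 and C2-S3 are about equally far along. Turning to the tert-butyl group, C2-O6 and C2-S3 are about equally far along at the transition state of the tert-butyl member.

Where on the path does each saddle point lie? As for its place, the transition state is central in both members.

How do the two structures compare at the atoms around C2? Set side by side, the two members are about the same in the C2-S3 distance, the C2-O6 distance, the charge on C2 and the charge on O6, all at the transition state.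

What charge does the incoming sulfur carry? The optimised structures have S3 with a charge of -0.04 e at the transition state of the acetyl(methyl)amino member, beside S3 with a charge of -0.06 e at the transition state of the tert-butyl member.

Where does the step end? Both products hold S3 on C2 and a carbonyl at C4, with the ring group untouched. For the two ends of the step, the reaction energy in electronic energy between the reactant and the product, each at its lowest located minimum at ωB97M-V/def2-TZVP//B3LYP-D3(BJ)/def2-SVP in the gas phase for the acetyl(methyl)amino member, -13.1 kcal/mol, is lower than that for the tert-butyl member, -11.9 kcal/mol.

The barrier has a second reading, and there the barrier in electronic energy above the reactant at its lowest located minimum at B3LYP-D3(BJ)/def2-SVP in the gas phase for the acetyl(methyl)amino member, 41.1 kcal/mol, is lower than that for the tert-butyl member, 42.2 kcal/mol.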